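In `C/[N+:1]([CH2-:9])=[CH:7]\C.COC(=O)OC[C:5]#[CH:2]>>COC(=O)OC[C:5]1=[CH:2][C@H:7](C)[N:1](C)[CH2:9]1` the azomethine ylide `[CH2-:9]/[N+:1](C)=[CH:7]/C` meets the alkyne `[CH:2]#[C:5]COC(=O)OC`. C7 carries a methyl group, N1 carries a methyl group, and C9 is a methylene end; on the alkyne, C2 is the terminal carbon with its hydrogen, and C5 carries the chain. C7-C2 forms and C9-C5 forms, and the product `COC(=O)OC[C:5]1=[CH:2][C@H:7](C)[N:1](C)[CH2:9]1` carries a five-membered ring. C2-C5, drawn triple, stands as a double bond in the product, and C7-N1, drawn double, stands there as a single bond.

The second member of the pair replaces this alkyne with `[CH:2]#[C:5]CCC(=O)OC`. In both alkynes C5 is bonded to a methylene carbon. In the methoxycarbonyloxy member that methylene bears the oxygen of the carbonate group; in the (methoxycarbonyl)methyl member it bears a further methylene, which carries the ester group. The change sits further off, on neither an atom that gains a bond nor the atom next to one.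

The forecaster judged that the demand around C5 and C2 would be the same in both members. It reasoned that the oxygen of the methoxycarbonyloxy member would pull on the alkyne and trim the barrier a little. The forecaster expected a weaker pull through the longer chain of the (methoxycarbonyl)methyl member. It thought that weak contacts of that chain with the ylide would partly cancel the electronic difference. The forecaster concluded that the two barriers would lie very close together.

Here the level is ωB97M-V/def2-TZVP//B3LYP-D3(BJ)/def2-SVP in the gas phase, energies are told in electronic energy and a barrier is measured from the separated molecules, save where something else is named. On the two barriers: the blind forecast that the two barriers would come out about the same does not hold: the barrier in electronic energy above the separated molecules at ωB97M-V/def2-TZVP//B3LYP-D3(BJ)/def2-SVP in the gas phase for the methoxycarbonyloxy member, -5.3 kcal/mol, is lower than that for the (methoxycarbonyl)methyl member, -2.7 kcal/mol. As for the size of the gap, the blind forecast of 0.5 kcal/mol for the gap between the two barriers in electronic energy above the separated molecules at ωB97M-V/def2-TZVP//B3LYP-D3(BJ)/def2-SVP in the gas phase came out 2.1 kcal/mol too small. Member against member, the barrier in electronic energy above the separated molecules at ωB97M-V/def2-TZVP//B3LYP-D3(BJ)/def2-SVP in the gas phase of the methoxycarbonyloxy member lies 2.6 kcal/mol below that of the (methoxycarbonyl)methyl member.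

At the transition state of each member the reacting atoms form a ring of five atoms. The bond to ask about next is C9-C5, which closes on the carbon that carries the chain. Bond orders are Wiberg bond orders in the IAO basis, at B3LYP-D3(BJ)/def2-SVP. C9-C5 has covered 12% of the way to its product bond order at the transition state of the methoxycarbonyloxy member, and C9-C5 has covered 17% of the way to its product bond order at the transition state of the (methoxycarbonyl)methyl member. The other new bond, C7-C2, closes on the terminal carbon. C7-C2 and C9-C5 are about equally far along at the transition state of the methoxycarbonyloxy member, and C7-C2 and C9-C5 are about equally far along at the transition state of the (methoxycarbonyl)methyl member. Across the pair, the two members are about the same in the mean share of their change in bond order that the two forming bonds have made, the share of its change in bond order that C7-C2 has made and the synchronicity, all at the transition state. On the position along the path, the transition state is early in both members. At the end of the step, the reaction energy in electronic energy between the separate, relaxed molecules of the two sides at ωB97M-V/def2-TZVP//B3LYP-D3(BJ)/def2-SVP in the gas phase for the (methoxycarbonyl)methyl member, -91.8 kcal/mol, is higher than that for the methoxycarbonyloxy member, -94.5 kcal/mol. Turning back to the barriers, the barrier in electronic energy above the separated molecules at B3LYP-D3(BJ)/def2-SVP in the gas phase for the methoxycarbonyloxy member, -7.4 kcal/mol, is lower than that for the (methoxycarbonyl)methyl member, -6.0 kcal/mol.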